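Bonds to break in `C[N:8]1[C:4](=[O:9])[C:7](=O)[C:3](Cl)=[C:6]1c1cccc(C#N)c1>>C/[N:8]=[C:6](\c1cccc(C#N)c1)[C:3](Cl)=[C:7]=O.[C-:4]#[O+:9]`: N8-C4 and C4-C7, both at C4.

The step drawn here, read from left to right, is a loss of carbon monoxide from a pyrrole-2,3-dione to an imidoylketene.

Left side, `C[N:8]1[C:4](=[O:9])[C:7](=O)[C:3](Cl)=[C:6]1c1cccc(C#N)c1`: one molecule with a five-membered ring of N8, C4, C7, C3 and C6. C4 is a carbonyl carbon, double-bonded to O9 and bridging N8 and C7. C7 is the second carbonyl carbon, and C3=C6 is the ring's carbon-carbon double bond. Substituents to note: N8 carries a methyl group, C3 a chlorine, and C6 an aryl ring with a cyano group meta to the point of attachment.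

Right side: two molecules. `[C-:4]#[O+:9]` is carbon monoxide, made of C4 and O9, drawn with a formal negative charge on C4 and a formal positive charge on O9. `C/[N:8]=[C:6](/[C:3](Cl)=[C:7]=O)c1cccc(C#N)c1` holds all the other heavy atoms. The five-membered ring is gone, and N8, C6, C3 and C7 now form an open chain, with its two ends at the atoms C4 used to bridge.

Careful here: no atom pair gets a bond it lacked on the left. The new features are multiple bonds between atoms already joined. C4-O9 rises to a triple bond, N8-C6 rises to a double bond, C7-C3 rises to a double bond, and C3-C6 drops to a single bond. C7 ends with two double bonds, one to C3 and one to its oxygen, which is the ketene unit. N8 ends as an imine nitrogen.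

Everything here is at B3LYP-D3(BJ)/def2-SVP in the gas phase, the geometries and harmonic frequencies too; in this class one molecule becomes two; each reaction energy is the difference between the separate, relaxed molecules of the two sides: what the product side has, less what the reactant side has; 298.15 K, every species an ideal gas at 1 atm.

A correction of -16.9 kcal/mol leads from this step's reaction energy of 45.7 kcal/mol in electronic energy to 28.8 kcal/mol in free energy.

One molecule ends as two, so vibration has turned into free motion: the entropy term alone comes to -13.7 kcal/mol; zero-point energy and thermal enthalpy make up the other -3.2 kcal/mol of the correction.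

Whatever the class, over 8,144 computed steps in which one molecule becomes two, the largest with 24 non-hydrogen atoms, -15.1 kcal/mol is the median correction, and from -17.1 kcal/mol to -13.3 kcal/mol lie four in five; without a class to go by, the estimate is the electronic reaction energy less 15.1 kcal/mol, give or take 2.0 kcal/mol. The margin is too narrow for some kinds of splitting, though, which take off about 18 kcal/mol.

Among 226 counted steps of this class the median correction is -16.5 kcal/mol; -17.0 kcal/mol to -15.8 kcal/mol holds four in five; this step's own correction lies inside that range.

On a further step of the class the estimate of the reaction energy in free energy is its electronic reaction energy less 16.5 kcal/mol, give or take 0.7 kcal/mol (how far that range reaches from its median); both margins are on the correction between the two kinds of energy, neither on the level's own error.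

On this step the coarser rule gives 30.6 kcal/mol against 28.8 kcal/mol computed: 1.8 kcal/mol apart, inside the coarser rule's margin of 2.0 kcal/mol.

The class's rule yields 45.7 kcal/mol less 16.5 kcal/mol, that is 29.2 kcal/mol, and leaves 0.4 kcal/mol to the computed 28.8 kcal/mol: inside the class's margin of 0.7 kcal/mol; on this step the class's rule is the closer of the two. With the geometries unchanged, a better level, ωB97M-V/def2-TZVP, gives this step an electronic reaction energy of +35.3 kcal/mol.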